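The bonds to be made in `C/[N:4]=[N+:2](\C)[N-:6]C.FC[C:9]#[CH:5]>>C[N:4]1[N:2](C)[N:6](C)[C:9](CF)=[CH:5]1` are N4-C5 and N6-C9; none is drawn as breaking. N4-N2 drops to a single bond. C5-C9 is a triple bond in the alkyne and a double bond in the product. The atoms N4, N2, N6, C9 and C5 end up in a ring of five atoms, with the fluoromethyl group on C9. As drawn, from left to right, this step is a 1,3-dipolar cycloaddition of an azimine to an alkyne.

How high is the saddle point on the way to that ring? What follows is electronic energy at ωB97M-V/def2-TZVP on geometries from B3LYP-D3(BJ)/def2-SVP in the gas phase wherever nothing else is named, with each barrier counted from the separated molecules. The transition state, in which the reacting atoms form a ring of five atoms, has a 23.9 kcal/mol barrier in electronic energy above the separated molecules at ωB97M-V/def2-TZVP//B3LYP-D3(BJ)/def2-SVP in the gas phase.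

Does that number stay put once the nuclei vibrate? With zero-point energy included, the same saddle point has a 24.6 kcal/mol barrier in electronic energy with zero-point energy above the separated molecules at ωB97M-V/def2-TZVP//B3LYP-D3(BJ)/def2-SVP in the gas phase. The next kind of energy brings a 24.2 kcal/mol barrier in enthalpy above the separated molecules at ωB97M-V/def2-TZVP//B3LYP-D3(BJ)/def2-SVP in the gas phase.

What is the free energy of activation? It is the difference in that thermodynamic potential between the saddle point and whatever it is counted from, the quantity that enters a rate constant. The opening figure of this kind is a 37.0 kcal/mol barrier in free energy (harmonic, 1 atm) above the separated molecules at ωB97M-V/def2-TZVP//B3LYP-D3(BJ)/def2-SVP in the gas phase.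

How much hangs on the treatment of the low modes and on the standard state? Another treatment of the low modes brings a 37.3 kcal/mol barrier in free energy (low modes after Grimme, 1 atm) above the separated molecules at ωB97M-V/def2-TZVP//B3LYP-D3(BJ)/def2-SVP in the gas phase. A change of standard state gives a 35.1 kcal/mol barrier in free energy (harmonic, 1 M) above the separated molecules at ωB97M-V/def2-TZVP//B3LYP-D3(BJ)/def2-SVP in the gas phase. The same change under the other treatment gives a 35.4 kcal/mol barrier in free energy (low modes after Grimme, 1 M) above the separated molecules at ωB97M-V/def2-TZVP//B3LYP-D3(BJ)/def2-SVP in the gas phase.

What happens to the count when it starts somewhere else? The two partners also form a complex, a minimum at the reactant end of the path. Seen from there, the saddle point has a 17.1 kcal/mol barrier in electronic energy above the complex of the two partners at ωB97M-V/def2-TZVP//B3LYP-D3(BJ)/def2-SVP in the gas phase. The free-energy count from that minimum gives an 18.9 kcal/mol barrier in free energy (low modes after Grimme, 1 atm) above the complex of the two partners at ωB97M-V/def2-TZVP//B3LYP-D3(BJ)/def2-SVP in the gas phase.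

How far apart do the two zeros lie? Counted from the complex of the two partners the barrier in electronic energy at B3LYP-D3(BJ)/def2-SVP in the gas phase is 4.8 kcal/mol lower than counted from the separated molecules. The depth of the complex is no sharp number here: in a double-zeta basis close partners borrow each other's basis functions, and that lowers both the complex and the transition state by a few kcal/mol against the separated molecules.

Where does the step lead? It ends in the ring `CN1C=C(CF)N(C)N1C`. The step has a reaction energy of -46.2 kcal/mol in electronic energy between the minima at the two ends of the path at B3LYP-D3(BJ)/def2-SVP in the gas phase. The path has a reaction energy of -47.9 kcal/mol in electronic energy between the minima at the two ends of the path at ωB97M-V/def2-TZVP//B3LYP-D3(BJ)/def2-SVP in the gas phase.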